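Question: how does carbon dioxide add across the ketenimine `CC(C)=C=N` to give `CC(C)(C#N)C(=O)O`, where on the path does the saddle point lie, and how high is the barrier?

Start with the drawn structures, `C[C:3](C)=[C:7]=[NH:4].O=[C:5]=[O:9]>>C[C:3](C)([C:5](=O)[OH:9])[C:7]#[N:4]`. C3 carries two methyl groups and is doubly bonded to C7, which in turn is doubly bonded to N4. N4 bears the hydrogen H4. In carbon dioxide, `O=[C:5]=[O:9]`, C5 stands between two oxygen atoms, one of which is O9. In the product C3 has four carbon neighbours: the two methyl groups, the cyano carbon C7 and the carboxyl carbon C5. The former H4 now sits on O9. Two bonds form, C3-C5 and O9-H4, and one bond breaks, N4-H4. As drawn, C3-C7 and C5-O9 drop to single bonds, and C7-N4 rises to a triple bond. The reacting atoms C3, C7, N4, H4, O9 and C5 make up a ring of six atoms at the transition state.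

What would one expect from these structures alone? The forecaster reasoned that the lone pair on nitrogen pushes density through the cumulated system toward C3, so that C3 should act as a carbon nucleophile. The forecaster judged carbon dioxide a reluctant electrophile at C5, with O9 expected to serve as the base for H4. It reasoned that making the carbon-carbon bond would be the hard part and that the proton shift should be easy once nitrogen has become nitrile-like. C3-C5 was therefore expected to change before O9-H4. The forecaster thought that the proton transfer would only complete what the carbon-carbon bond starts, so the path should run in one stage. The transition state was expected to be central. The forecaster argued that distorting the linear carbon dioxide should be costly, and it guessed the barrier from that cost.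

Now along the computed path. On conventions, what follows is electronic energy at B3LYP-D3(BJ)/def2-SVP in the gas phase wherever nothing else is named, with each barrier counted from the complex of the two partners. In addition, the charges are IAO charges and the bond orders are of Wiberg's kind, in the IAO basis.

The place to look is the top of the profile, where H4 stands between N4 and O9 while C5 faces C3: 47% into the stretch of the path in which the bonds change, the electronic energy at B3LYP-D3(BJ)/def2-SVP in the gas phase stands at 27.5 kcal/mol above the complex of the two partners; C3-C5 is 2.01 Å long (bond order 0.43), O9-H4 is 1.34 Å long (0.34), N4-H4 is 1.21 Å long (0.49). As to location, the transition state lies at 47% of the stretch of the path in which the bonds change. The blind forecast that the transition state would be central holds: judged by how far the bond changes have come, the transition state is central.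

The height of the climb comes out as a 27.5 kcal/mol barrier in electronic energy above the complex of the two partners at B3LYP-D3(BJ)/def2-SVP in the gas phase. A single-point energy on the same geometries yields a 30.9 kcal/mol barrier in electronic energy above the complex of the two partners at ωB97M-V/def2-TZVP//B3LYP-D3(BJ)/def2-SVP in the gas phase. On that height, the blind forecast of 29.0 kcal/mol for the barrier in electronic energy above the complex of the two partners at B3LYP-D3(BJ)/def2-SVP in the gas phase was 1.5 kcal/mol too high, which counts as a hit.

Past the top, the thing to watch is where H4 has settled and what remains of its link to nitrogen: 74% into the stretch of the path in which the bonds change, the electronic energy at B3LYP-D3(BJ)/def2-SVP in the gas phase stands at 9.2 kcal/mol above the complex of the two partners; C3-C5 is 1.78 Å long (bond order 0.75), O9-H4 is 0.98 Å long (0.73), N4-H4 is 1.66 Å long (0.10).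

Do the bonds change one by one? Concerning the sequence, the blind forecast that C3-C5 would change before O9-H4 along the path gets no firm call, and the numbers point both ways: the bond orders at the transition state lean for it and put C3-C5 ahead, but past the top O9-H4 is already near its usual length while C3-C5 is still stretched. For the two bonds to H4, at the transition state, N4-H4 and O9-H4 are about equally far along. With regard to the profile's shape, the blind forecast that the path would run in one stage holds: the path has a single stage.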